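Here is the step on the board: `COC(=O)[N-:7]/[N+:8](C)=[N:3]/C.C[Se][CH:1]=[CH2:9]>>COC(=O)[N:7]1[N:8](C)[N:3](C)[C@@H:1]([Se]C)[CH2:9]1`. Let us go along the left side, group by group. N7 carries a methoxycarbonyl group and the formal negative charge. N8, in the middle of the nitrogen chain, carries a methyl group and the formal positive charge, and N3 at the far end carries a methyl group as well. On the alkene, C1 bears the methylseleno group and one hydrogen, while C9 is a methylene end.

As drawn, from left to right, this step is a 1,3-dipolar cycloaddition of an azimine to an alkene.

To give the two molecules their names, partner A is `C/[N:3]=[N+:8](\C)[N-:7]C(=O)OC`, which bears N3, N7 and N8, and partner B is `[CH2:9]=[CH:1][Se]C`, which bears C1 and C9.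

Now the right side. N3 has found C1 and N7 has found C9, so a ring of five atoms closes, running N7, N8, N3, C1, C9. The two new bonds are N3-C1 and N7-C9. Reading the drawing, N3-N8 drops to a single bond and C1-C9 drops to a single bond. That leaves us several open questions. How long are the new bonds at the saddle point? How far has each come? Where on the path does that point lie? Which partner gives electrons, and what does the bending cost?

We start with the geometry. The optimised exo saddle point, with its ring of five atoms, has lengths of 2.18 Å for N3-C1 and 2.11 Å for N7-C9 at the transition state. In the product ring we find N3-C1 at 1.45 Å at the product end of the path and N7-C9 at 1.47 Å.

For progress we need a convention: by bond order is meant the Wiberg bond order in the IAO basis, by charge the IAO charge, at B3LYP-D3(BJ)/def2-SVP. The bond order of N3-C1 at the transition state, 0.35, and that of N7-C9, 0.38, are about the same. On average the two forming bonds stand at 37% of their change in bond order at the transition state, and N7-C9 and N3-C1 are about equally far along at the transition state. What about the bonds of the old framework? At the saddle point we read N3-N8 with a bond order of 1.32 at the transition state, N8-N7 with a bond order of 1.20 and C1-C9 with a bond order of 1.50.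

And the place on the path? The transition state is early, and the path has a single stage.

Which way do the electrons go? Partner B has given up 0.05 e of charge at the transition state, and partner A has taken up 0.05 e of charge at the transition state. Turning to the frontier orbitals, the gap from the HOMO of partner B to the LUMO of partner A at B3LYP-D3(BJ)/def2-SVP, 4.0 eV, is smaller than the gap from the HOMO of partner A to the LUMO of partner B at B3LYP-D3(BJ)/def2-SVP, 6.6 eV.

Next come the energies, and first their convention: energies are given in electronic energy at ωB97M-V/def2-TZVP//B3LYP-D3(BJ)/def2-SVP in the gas phase, unless something else is named, and a barrier is counted from the separated molecules. How high is the climb? The calculation arrives at an 11.5 kcal/mol barrier in electronic energy above the separated molecules at ωB97M-V/def2-TZVP//B3LYP-D3(BJ)/def2-SVP in the gas phase.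

What goes into a barrier like this one? We can split it into bending and attraction, here with the smaller basis: the 15.3 kcal/mol of electronic energy to distort partner A, the 7.6 kcal/mol of electronic energy to distort partner B and the electronic interaction energy of -18.2 kcal/mol between them add up to the barrier of 4.7 kcal/mol in electronic energy above the separated molecules at B3LYP-D3(BJ)/def2-SVP in the gas phase.

Where does the step end? Our ring lies at a -47.1 kcal/mol reaction energy in electronic energy between the separate, relaxed molecules of the two sides at ωB97M-V/def2-TZVP//B3LYP-D3(BJ)/def2-SVP in the gas phase.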